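How does this imidate turn into its amide, and how high is the barrier of that step?

Start with the groups that sit on the reacting atoms in the reaction as drawn: `FC(F)(F)[C:6]([O:1][C@@H:3](C1CC1)[CH:9]=[CH2:7])=[NH:8]>>FC(F)(F)[C:6](=[O:1])[NH:8][CH2:7]/[CH:9]=[CH:3]\C1CC1`. As drawn, from left to right, this step is a [3,3]-sigmatropic rearrangement of an allylic imidate to an amide (the Overman type).

On the left, C6 is the imidate carbon. It carries the trifluoromethyl group, a double bond to N8 and a single bond to O1. N8 bears one hydrogen. O1 links C6 to C3. C3 is the stereocentre of the molecule: it bears one hydrogen, the cyclopropyl group and a vinyl group, whose inner carbon is C9 and whose terminal methylene carbon is C7. Beyond the chain, C9 has one hydrogen and C7 has two. Read from end to end, N8, C6, O1, C3, C9 and C7 make an open chain of six atoms with a double bond at each end.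

One bond forms and one breaks. N8-C7 forms, joining the two ends of the chain, and O1-C3 breaks in the same step. The other four bonds of the chain change order: C6-O1 rises to a double bond, N8-C6 drops to a single bond, C3-C9 rises to a double bond, and C9-C7 drops to a single bond. At the saddle point the six reacting atoms form a ring with a chair shape.

The product is an amide. O1 is now the carbonyl oxygen on C6, N8 keeps its hydrogen and has gained the methylene carbon C7, and C3 is no longer a stereocentre, with C7 and the cyclopropyl group drawn cis across the new double bond C3-C9.

Geometries from B3LYP-D3(BJ)/def2-SVP; on them electronic energies in the gas phase, barriers from the reactant at its lowest located minimum. This step's barrier reads 37.3 kcal/mol at M06-2X/def2-TZVP and 35.8 kcal/mol at ωB97M-V/def2-TZVP, a move by -1.5 kcal/mol. Over 85 steps of the class, computed alike, that change has a median of -2.1 kcal/mol; its middle eight tenths run from -3.0 kcal/mol to -1.4 kcal/mol: this step lies inside that span. What to allow for on a next step of this class computed alike: 0.9 kcal/mol around the barrier at M06-2X/def2-TZVP with the class's median added, as in eight of ten or more of these steps. For this step the sum is 35.2 kcal/mol and the barrier at ωB97M-V/def2-TZVP 35.8 kcal/mol: 0.6 kcal/mol apart, within the allowance; without the median added the miss is 1.5 kcal/mol; this step is itself among the 85 steps counted.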